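`O=[C:4]=[C:9](F)F.FC(F)(F)O[C:6]#[C:8]C(F)(F)F`

Two fluorine atoms sit on C9 and a doubly bonded oxygen on C4, while C6 bears a trifluoromethoxy group and C8 a trifluoromethyl group, in `O=[C:4]=[C:9](F)F.FC(F)(F)O[C:6]#[C:8]C(F)(F)F>>O=[C:4]1[C:9](F)(F)[C:8](C(F)(F)F)=[C:6]1OC(F)(F)F`. Partner A is `O=[C:4]=[C:9](F)F`, which bears C4 and C9, and partner B is `FC(F)(F)[C:8]#[C:6]OC(F)(F)F`, which bears C6 and C8. The step drawn here, read from left to right, is a [2+2] cycloaddition of a ketene with an alkyne to a cyclobutenone.

The drawing demands two new bonds, C9-C8 and C4-C6, each joining a carbon of partner A to a carbon of partner B. In the product C9-C4 is a single bond and C6-C8 a double bond. The product holds a four-membered ring. Several questions are open from here. Do the two new bonds appear at one pace, and if they differ, which comes first? Does an intermediate lie between them? Which partner gives electrons to the other? How high is the barrier, and where does the step end?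

At the saddle point the calculation locates 2.84 Å for C9-C8 and 2.01 Å for C4-C6 at the transition state. By bond order is meant the Wiberg bond order in the IAO basis, by charge the IAO charge, at B3LYP-D3(BJ)/def2-SVP. On this scale the new contacts stand at a C9-C8 bond order of 0.09 at the transition state and a C4-C6 bond order of 0.30. The two bonds already present in the partners have a C9-C4 bond order of 1.45 and a C6-C8 bond order of 2.36. C9-C8 stands at 9% of its change in bond order, and C4-C6 stands at 31% of its change in bond order. Along the path C4-C6 changes before C9-C8, and the path runs in two stages through a single transition state, with no minimum between them. The transition state is early, and the two forming bonds have made 20% of their change in bond order on average at the transition state.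

The frontier orbitals bear on the direction of electron flow: the gap from the HOMO of partner A to the LUMO of partner B at B3LYP-D3(BJ)/def2-SVP, 6.2 eV, is larger than the gap from the HOMO of partner B to the LUMO of partner A at B3LYP-D3(BJ)/def2-SVP, 5.7 eV. In the saddle-point structure, partner B has given up 0.08 e of charge at the transition state, and partner A has taken up 0.08 e of charge at the transition state. Within partner A, the calculation places a charge of 0.33 e on C4 at the reactant end of the path and then a charge of 0.27 e on C4 at the transition state.

The height of the step comes next. Energies are given in electronic energy with zero-point energy at ωB97M-V/def2-TZVP//B3LYP-D3(BJ)/def2-SVP in the gas phase and a barrier is counted from the complex of the two partners, unless something else is named. The calculation gives a 16.7 kcal/mol barrier at ωB97M-V/def2-TZVP//B3LYP-D3(BJ)/def2-SVP in the gas phase, in electronic energy with zero-point energy, above the complex of the two partners. Does a continuum medium shift this picture? At B3LYP-D3(BJ)/def2-SVP, in electronic energy, the SMD (solvation model based on density) continuum model of toluene in place of the gas phase moves the barrier, counted from the complex of the two partners, by 0.6 kcal/mol: the two values count as about the same. The step closes with a -75.3 kcal/mol reaction energy at ωB97M-V/def2-TZVP//B3LYP-D3(BJ)/def2-SVP in the gas phase, in electronic energy with zero-point energy, between the minima at the two ends of the path.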